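In `C/[N:4]=[C:6](\c1cccc(C#N)c1)[N:5]=[N+:3]=[N-:2]>>C[n:4]1[c:6](-c2cccc(C#N)c2)[n:5][n:3][n:2]1` one bond has to be made, N4-N2, and none has to be broken outright. The nitrogen N4 carries the methyl group and is drawn with a double bond to C6. C6 also holds the aryl ring with its cyano group, and a chain of three nitrogens runs from it through N5 and N3 to the terminal N2. The other bonds in play, N4-C6, C6-N5, N5-N3 and N3-N2, remain bonds on both sides of the arrow and change in order alone, as they become part of an aromatic ring. The product is drawn as a five-membered ring of one carbon and four nitrogens.

The step drawn here, read from left to right, is an azide-tetrazole ring closure.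

The saddle point of this step and the minima on both sides were optimised at B3LYP-D3(BJ)/def2-SVP. Only that level located the structures; B3LYP-D3(BJ)/6-31G(d) and M06-2X/6-31G(d) are single points on them. What does each of these two levels do to the barrier of this one step, and how high does the barrier stand at each?

Energies are given in electronic energy at B3LYP-D3(BJ)/def2-SVP in the gas phase, unless something else is named, and a barrier is counted from the reactant at its lowest located minimum. The first single point keeps the functional of the optimisation and exchanges the basis set. Set against B3LYP-D3(BJ)/def2-SVP, B3LYP-D3(BJ)/6-31G(d)//B3LYP-D3(BJ)/def2-SVP lowers the barrier, counted from the reactant at its lowest located minimum, by 1.5 kcal/mol, both in electronic energy in the gas phase. The second single point exchanges both functional and basis set. Set against B3LYP-D3(BJ)/def2-SVP, M06-2X/6-31G(d)//B3LYP-D3(BJ)/def2-SVP raises the barrier, counted from the reactant at its lowest located minimum, by 1.6 kcal/mol, both in electronic energy in the gas phase.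

Now the barriers themselves, in the same order and with the optimisation's own level at the head. On the geometries optimised at B3LYP-D3(BJ)/def2-SVP, the saddle point's and those of the minima on both sides, the barrier in electronic energy above the reactant at its lowest located minimum in the gas phase comes to 13.1 kcal/mol at B3LYP-D3(BJ)/def2-SVP, 11.6 kcal/mol at B3LYP-D3(BJ)/6-31G(d) and 14.7 kcal/mol at M06-2X/6-31G(d).

How do the two sides of the step lie in energy, once each molecule has relaxed? For the ring closure the calculation gives a reaction energy of -17.7 kcal/mol in electronic energy between the separate, relaxed molecules of the two sides at B3LYP-D3(BJ)/def2-SVP in the gas phase. The first single point brings a reaction energy of -20.5 kcal/mol in electronic energy between the separate, relaxed molecules of the two sides at B3LYP-D3(BJ)/6-31G(d)//B3LYP-D3(BJ)/def2-SVP in the gas phase. The second brings a reaction energy of -24.3 kcal/mol in electronic energy between the separate, relaxed molecules of the two sides at M06-2X/6-31G(d)//B3LYP-D3(BJ)/def2-SVP in the gas phase.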